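The forecaster pictured `Clc1ccc([C:10]([CH:2]=[C:1]=[O:4])=[O:7])cc1.C[C:5]#[CH:6]>>C[c:5]1[o:7][c:10](-c2ccc(Cl)cc2)[cH:2][c:1](=[O:4])[cH:6]1` as a four-atom chain from O7 through C10 and C2 to C1 closing on the alkyne carbons C5 and C6.

The step drawn here, read from left to right, is a [4+2] cycloaddition of an alpha-oxoketene with an alkyne to a 4H-pyran-4-one.

Partner A is `[O:4]=[C:1]=[CH:2][C:10](=[O:7])c1ccc(Cl)cc1`, which bears C1, C2, O4, O7 and C10, and partner B is `[CH:6]#[C:5]C`, which bears C5 and C6. Two bonds form, O7-C5 and C1-C6, and a six-membered ring closes. The methyl group stays on C5, the chlorophenyl ring stays on C10, and O4 remains as the carbonyl oxygen on C1.

Which of the two new bonds should lead? The forecaster reasoned that the central ketene carbon C1 would be the most electrophilic site of partner A. It argued that the methyl group on C5 would donate electron density to the alkyne, which should make C6 the attacking end. C5 was thought to carry vinyl-cation-like character until O7 closed onto it. The forecaster concluded that C1-C6 would be the shorter forming bond at the transition state, with O7-C5 still long.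

What should the climb cost? The forecaster argued that a linear alkyne would have to bend as the bonds form, and that the oxygen closure onto C5 would be weak at the transition state. It reasoned that the electrophilic C1 of partner A should keep the cost in check. From these two sides the forecaster inferred a single figure for the barrier.

Where on the path should the saddle point lie? The forecaster reasoned that closing the ring would release a great deal of energy. It concluded that this release and the long oxygen-carbon distance would place the transition state early.

How high is the climb, then? The level is ωB97M-V/def2-TZVP//B3LYP-D3(BJ)/def2-SVP in the gas phase and the energies are given in electronic energy, unless something else is named; a barrier is counted from the separated molecules. The calculation arrives at a barrier of 19.7 kcal/mol in electronic energy above the separated molecules at ωB97M-V/def2-TZVP//B3LYP-D3(BJ)/def2-SVP in the gas phase. The blind forecast of 23.0 kcal/mol for the barrier in electronic energy above the separated molecules at ωB97M-V/def2-TZVP//B3LYP-D3(BJ)/def2-SVP in the gas phase was 3.3 kcal/mol too high.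

And what lies at the far end of the step? Here the computed path closes with a reaction energy in electronic energy between the separate, relaxed molecules of the two sides at ωB97M-V/def2-TZVP//B3LYP-D3(BJ)/def2-SVP in the gas phase that comes to -57.3 kcal/mol.

Which orbitals face each other as the partners meet? Partner A offers the HOMO of partner A at -7.1 eV at B3LYP-D3(BJ)/def2-SVP and the LUMO of partner A at -2.0 eV at B3LYP-D3(BJ)/def2-SVP. Partner B offers the HOMO of partner B at -7.3 eV at B3LYP-D3(BJ)/def2-SVP and the LUMO of partner B at 1.3 eV at B3LYP-D3(BJ)/def2-SVP. The gap from the HOMO of partner A to the LUMO of partner B at B3LYP-D3(BJ)/def2-SVP, 8.4 eV, is larger than the gap from the HOMO of partner B to the LUMO of partner A at B3LYP-D3(BJ)/def2-SVP, 5.3 eV.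

Does the path pause anywhere on the way? The path runs in one stage.

How long are the forming bonds at the saddle point? Start with the carbon-carbon bond: the optimised structure has C1-C6 at 1.97 Å at the transition state. The forecast of 2.05 Å for C1-C6 was 0.08 Å too long, which counts as a hit. Turning to the carbon-oxygen bond, the same structure has O7-C5 at 2.35 Å. The forecast of 2.60 Å for O7-C5 was 0.25 Å too long. In the product ring the path ends with C1-C6 at 1.47 Å at the product end of the path and O7-C5 at 1.36 Å.

How far have the bonds come in electronic terms? The charges are IAO charges and the bond orders are of Wiberg's kind, in the IAO basis, at B3LYP-D3(BJ)/def2-SVP. The bond order of C1-C6 at the transition state, 0.40, is larger than that of O7-C5, 0.11. As a share of the whole change, C1-C6 stands at 37% of its change in bond order at the transition state, and O7-C5 stands at 11% of its change in bond order. On average the two forming bonds stand at 24% of their change in bond order. Along the path O7-C5 lags behind C1-C6.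

What of the bonds that were there from the start? Along the chain of partner A the transition state has C10-C2 with a bond order of 1.21 at the transition state, O7-C10 with a bond order of 1.59 and C2-C1 with a bond order of 1.43. The carbonyl end of the ketene carries O4-C1 with a bond order of 1.90, and the alkyne carries C5-C6 with a bond order of 2.44.

Has charge moved on the four atoms that meet? On the alkyne, the methyl-bearing carbon has a charge of -0.01 e on C5 at the reactant end of the path and a charge of 0.16 e on C5 at the transition state. Its neighbour has a charge of -0.26 e on C6 at the reactant end of the path and a charge of -0.26 e on C6 at the transition state. On partner A, the ketene carbon has a charge of 0.51 e on C1 at the reactant end of the path and a charge of 0.42 e on C1 at the transition state. The oxygen that closes the ring has a charge of -0.46 e on O7 at the reactant end of the path and a charge of -0.48 e on O7 at the transition state.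

One question remains, the position of the saddle point along the path. The blind forecast that the transition state would be early holds: the saddle point is early.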